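`C[C:8]1=[CH:5]C[CH:1]=[CH:9]1.N#C[C:2]#[CH:4]>>C[C:8]1=[CH:9][C@@H:1]2C[C@H:5]1[C:2](C#N)=[CH:4]2`

`Cl[C:8]1=[CH:5]C[CH:1]=[CH:9]1.N#C[C:2]#[CH:4]>>N#C[C:2]1=[CH:4][C@H:1]2C[C@@H:5]1[C:8](Cl)=[CH:9]2`

As drawn, from left to right, either reaction is a Diels-Alder reaction with an alkyne as the dienophile.

Same in the methyl member and the chloro member: the alkyne is a terminal one, with a cyano group on C2 and a hydrogen on C4. The diene is a cyclopentadiene in both. C5 and C1 are its two ends, linked through the ring's methylene carbon, and C8 and C9 are its inner carbons. Same bond changes too. Two bonds form, C5-C2 and C1-C4, and nothing breaks outright. C5-C8 and C9-C1 each drop to a single bond, C8-C9 rises to a double bond, and C2-C4 goes from triple to double.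

Just one group differs, the one on C8: a methyl group in the methyl member, a chlorine atom in the chloro member. C8 forms no new bond of its own. It sits directly next to C5, the diene end that bonds to C2, the cyano-bearing carbon.

The products are substituted norbornadienes. A new six-membered ring runs through C1, C4, C2, C5, C8 and C9, and the old methylene carbon bridges C1 and C5. In each product, C2 and C8 are both attached to bridgehead C5, with the cyano group on C2 and the varied group on C8.

Each structure is optimised at B3LYP-D3(BJ)/def2-SVP, and the harmonic frequencies are computed on it at the same level; the level B3LYP-D3(BJ)/def2-SVP and the gas phase apply to every barrier here; both members' barriers are counted from the separated molecules; gaps of 1.0 kcal/mol or less are left uncalled; the zero-point-corrected energy is the electronic energy plus the zero-point energy of the harmonic vibrations.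

In electronic energy, the methyl member has a barrier of 10.1 kcal/mol and the chloro member one of 11.3 kcal/mol: the methyl member has the lower barrier, by 1.2 kcal/mol.

In the zero-point-corrected energy one finds a barrier of 11.3 kcal/mol for the methyl member and of 12.5 kcal/mol for the chloro member: the methyl member has the lower barrier, by 1.2 kcal/mol.

With the change of the kind of energy the methyl member's barrier moves by +1.2 kcal/mol and the chloro member's by +1.2 kcal/mol; the gap, the chloro member's barrier less the methyl member's, stays at +1.2 kcal/mol: unchanged to the tenth.

Across 67 counted pairs of 89 reactions in this class, the median size of a barrier's move is 1.1 kcal/mol, that of a gap's move 0.1 kcal/mol; 0.3 kcal/mol or less is the move of eight gaps in ten; of the 44 pairs whose gap is called in electronic energy, the order in the zero-point-corrected energy is the same in 44, the reverse in none and too close to call in none; this pair is one of those counted.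

As for a further pair of this class, what the gap is in electronic energy serves as the estimate in the zero-point-corrected energy, and eight of ten stay within 0.3 kcal/mol of that; against a gap's 0.1 kcal/mol, a barrier's own median move is 1.1 kcal/mol: twice as much or more; these numbers leave aside how near the harmonic treatment comes to the truth.

Here the gap moves by 0.0 kcal/mol, which is within the allowance of 0.3 kcal/mol; the methyl member has the lower barrier in electronic energy and in the zero-point-corrected energy alike: the order holds.

How often such an estimate holds was counted on some computed cases of the class; for further cases it may hold less often.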